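The bonds to be made in `CO[C:1]([CH:6]=[CH2:3])=[CH2:7].C[C:9](c1ccccc1)=[S:4]>>CO[C:1]1=[CH:6][CH2:3][S:4][C@:9](C)(c2ccccc2)[CH2:7]1` are C7-C9 and C3-S4. As drawn, from left to right, this step is a hetero-Diels-Alder reaction of a diene with a thiocarbonyl compound. What are the two molecules? The diene `CO[C:1]([CH:6]=[CH2:3])=[CH2:7]` is a chain of four carbons, C7, C1, C6 and C3, with one double bond between C7 and C1 and another between C6 and C3. A methoxy group stands on C1, C6 carries one hydrogen, and C7 and C3 are methylene ends. The partner `C[C:9](c1ccccc1)=[S:4]` has a carbon-sulfur double bond, C9-S4, and C9 bears a methyl group and a phenyl ring. And what has to be broken? No bond breaks outright: C9-S4 drops to a single bond, C7-C1 drops to a single bond and C6-C3 drops to a single bond, while C1-C6 rises to a double bond. Where do the new bonds go? The new bond C7-C9 joins one methylene end of the diene to the thiocarbonyl carbon, and the new bond C3-S4 joins the other methylene end to sulfur. The product `CO[C:1]1=[CH:6][CH2:3][S:4][C@:9](C)(c2ccccc2)[CH2:7]1` has a new six-membered ring made of five carbons and one sulfur atom. In that ring C1 carries the methoxy group on the double bond to C6, and C9 now bears four groups: methyl, phenyl, S4 and C7. Counted from the separated molecules: electronic energies, gas phase, geometries from B3LYP-D3(BJ)/def2-SVP throughout. At B3LYP-D3(BJ)/def2-SVP this step's barrier is 4.5 kcal/mol, at B3LYP-D3(BJ)/def2-TZVP 8.3 kcal/mol: a move by +3.8 kcal/mol. In its class the 148 steps computed alike have a median move of +3.6 kcal/mol; eight of ten of those steps lie between +2.6 kcal/mol and +4.5 kcal/mol: this step lies inside that span. For a next step computed alike, put the B3LYP-D3(BJ)/def2-TZVP barrier at the B3LYP-D3(BJ)/def2-SVP barrier plus the class's median, allowance 1.0 kcal/mol: among the steps counted the allowance covered eight of ten or more. Left as it stands, this step's 4.5 kcal/mol at B3LYP-D3(BJ)/def2-SVP lies 3.8 kcal/mol from its barrier at B3LYP-D3(BJ)/def2-TZVP; the median puts the sum at 8.1 kcal/mol, a distance of 0.2 kcal/mol: within the allowance. The 148 steps counted include this step.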